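Look at what the forecaster had in front of it: the structures, the bonds that change, the level, the medium and the question asked. It had no number from the calculation, neither an energy nor a length. You start from the same place, so read the reaction with me: `CC(C)[N:6]=[N+:1]=[N-:9].C[C:2](C)=[CH:7]CC#N>>CC(C)[N:6]1[N:1]=[N:9][C:2](C)(C)[C@H:7]1CC#N`. As drawn, from left to right, this step is a 1,3-dipolar cycloaddition of an azide to an alkene. Partner A is `CC(C)[N:6]=[N+:1]=[N-:9]`, which bears N1, N6 and N9, and partner B is `C[C:2](C)=[CH:7]CC#N`, which bears C2 and C7. N6 carries the isopropyl group. C2 carries two methyl groups, and C7 carries a hydrogen and the chain that ends in the cyano group. What has to happen? Two bonds form, N6-C7 and N9-C2, and the product holds a ring of five atoms: N6, N1, N9, C2 and C7.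

What would you conclude from this alone? The forecaster reasoned that the three alkyl groups made the alkene electron-rich. It judged that the cyano group would exert only a mild pull from its place one methylene away. The alkene should then give electrons from its filled orbital to the empty orbital of the azide. The forecaster mistook N6 for the end that takes them up most readily, which in an azide is the terminal nitrogen, here N9. C7 should give them most readily, since positive character would sit best on C2. The forecaster expected N6-C7 to be the shorter forming bond at the transition state. N9-C2 should stay clearly longer, since N9 would have to approach a carbon bearing two methyl groups. The forecaster judged that neither new bond would be close to its final length. It concluded that the transition state would be central.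

And the barrier? The forecaster thought that an unactivated alkyl azide and a simple alkene would react slowly. Alkyl groups on the alkene should help slightly by raising its orbital energy. The forecaster reasoned that the methyl groups at C2 would cost more than that. It inferred a figure for the barrier above the complex of the two partners from that balance.

Now to the calculation. Start with the path itself: the path has a single stage. How long are the forming bonds at the saddle point? The optimised structure has N6-C7 at 2.15 Å at the transition state. The forecast of 2.10 Å for N6-C7 proved 0.05 Å too short, which counts as a hit. Turn to the other new bond, and you find N9-C2 at 2.09 Å. The forecast of 2.40 Å for N9-C2 proved 0.31 Å too long. The guess that N6-C7 would be the shorter forming bond does not hold. For comparison, the ring itself has N6-C7 at 1.46 Å at the product end of the path and N9-C2 at 1.50 Å.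

How far have the bonds come by then? You need a measure for that. Bond orders are Wiberg bond orders in the IAO basis and charges are IAO charges, at B3LYP-D3(BJ)/def2-SVP. The saddle point shows N6-C7 with a bond order of 0.33 at the transition state and N9-C2 with a bond order of 0.37. N6-C7 stands at 34% of its change in bond order, and N9-C2 stands at 39% of its change in bond order. The bonds already present in the partners appear as N6-N1 with a bond order of 1.45, C7-C2 with a bond order of 1.47 and N1-N9 with a bond order of 2.03. Take the pair of forming bonds as one: on average the two forming bonds stand at 36% of their change in bond order. The same structure has a synchronicity of 0.93 at the transition state. Where on the path does that place the saddle point? The blind forecast that the transition state would be central does not hold: this is an early transition state.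

That leaves the energies. What follows is electronic energy at ωB97M-V/def2-TZVP on geometries from B3LYP-D3(BJ)/def2-SVP in the gas phase, with each barrier counted from the complex of the two partners, wherever nothing else is named. Over the path as a whole you get a -23.6 kcal/mol reaction energy in electronic energy between the minima at the two ends of the path at ωB97M-V/def2-TZVP//B3LYP-D3(BJ)/def2-SVP in the gas phase. How high is the climb on the way there? You are looking at a barrier that comes to 29.2 kcal/mol in electronic energy above the complex of the two partners at ωB97M-V/def2-TZVP//B3LYP-D3(BJ)/def2-SVP in the gas phase. The blind forecast of 26.0 kcal/mol for the barrier in electronic energy above the complex of the two partners at ωB97M-V/def2-TZVP//B3LYP-D3(BJ)/def2-SVP in the gas phase proved 3.2 kcal/mol too low.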